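Look with me at the groups on and next to the reacting atoms, which you can read straight off the drawing: `Fc1cc(F)cc([C:6]2=[CH:4][CH2:8][N:3]=[N:1][CH2:2]2)c1>>Fc1cc(F)cc([C:6]([CH:4]=[CH2:8])=[CH2:2])c1.[N:3]#[N:1]`. What sits at C6? An aryl group: a phenyl ring that carries two fluorines, each meta to the ring carbon joined to C6. C6 itself is a ring carbon, doubly bonded to C4 and singly bonded to C2. What sits at C4? One hydrogen. And at C8 and C2? Each is a methylene carbon with two hydrogens, and each is joined to one nitrogen: C8 to N3, C2 to N1. Neither nitrogen carries any group beyond its ring neighbours. The two carbons that hold the nitrogens differ in their neighbours, as drawn: C2 stands next to C6, the carbon with the aryl group, and C8 stands next to C4, the carbon with the hydrogen. Neither fluorine sits on a reacting atom, and none of the bonds of the aryl ring is among those that change. The drawn ring has six members, four carbons and two nitrogens.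

The step drawn here, read from left to right, is a retro-Diels-Alder loss of dinitrogen from a 3,6-dihydropyridazine to a diene.

What does that ask of the atoms? Walk round the ring with me and you have the whole account. C8-N3 breaks, and C2-N1 breaks. Those are the two bonds that break. Does any new bond form between atoms that were apart? None does; every other change is a change of order between atoms already joined. N1-N3, a double bond in the reactant, rises to a triple bond, and this pair of atoms leaves as dinitrogen. C8-C4 rises to a double bond. C6-C2 rises to a double bond. C4-C6 drops to a single bond. What is left of the ring, then? You have a chain of four carbons, running C8, C4, C6, C2, and this chain is the diene. C8 and C2 are its two methylene ends, C4 keeps its hydrogen, and C6 keeps the aryl group at an inner position of the chain. One molecule goes in and two come out, the diene and dinitrogen.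

Energies are electronic, at B3LYP-D3(BJ)/def2-SVP in the gas phase, counted from the minimum at the reactant end of the path; how far a bond has come means the share made of its change in Wiberg bond order between the path's two ends. 9.8 kcal/mol is the barrier, -30.1 kcal/mol the reaction energy. The saddle point has C8-N3 at 1.89 Å (bond order 0.55) and C2-N1 at 1.78 Å (bond order 0.62). The 274 steps of its class, computed alike, have a median of 38% for how far the two breaking bonds have come at the saddle point, and eight of ten lie between 35% and 41%; here it is 39% on the mean: this step lies inside that span. Up to a reaction energy of -31.5 kcal/mol, their median, these steps make up the more downhill half, with saddle points at a median of 38%; the other half at 39%: within a point of each other: in this class the two halves do not part; this step is of the less downhill half. Beside two other classes computed alike, from the most downhill on, each with its median reaction energy and the median of how far the bonds have come at its saddle points: this step's class, 274 steps: -31.5 kcal/mol, 38%; a rearrangement of an isocyanide to a nitrile, 195 steps: -19.3 kcal/mol, 61%; a retro-Diels-Alder loss of an alkyne from a 7-oxanorbornadiene to a furan, 90 steps: +11.2 kcal/mol, 60%. Within 3 points of the median of this step's class: there lie eight of ten or more of its steps, and so much a next step of the class has to allow for. B3LYP-D3(BJ)/def2-SVP puts this step's reaction energy too high: on the same geometries ωB97M-V/def2-TZVP gives -35.5 kcal/mol. At ωB97M-V/def2-TZVP the median reaction energy for this step's class would be about -36 kcal/mol in place of -31.5 kcal/mol.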